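Which bonds change in this step, and what margin do I keep when I carry its number over to a further step of the same class?

Start with the left-hand side and with what stands at the reacting atoms. The first molecule, `C[C:6]#[C:1]C`, is a chain of four carbons with a triple bond between C6 and C1, and each of these two carbons carries one methyl group. The second molecule, `c1coc(O[BH:7]Oc2ccco2)c1`, has boron at its centre: B7 carries the hydrogen H7 and two oxygen atoms, and each oxygen leads on to a furan ring, a five-membered ring of four carbons and one oxygen, joined through the ring carbon next to the ring oxygen. The whole step reads `C[C:6]#[C:1]C.c1coc(O[BH:7]Oc2ccco2)c1>>C/[C:6](=[CH:1]\C)[B:7](Oc1ccco1)Oc1ccco1`.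

The step drawn here, read from left to right, is a hydroboration of an alkyne by a free monomeric borane, boron and hydrogen adding to one side over four centres.

Both ends of the triple bond carry the same group, and the two carbons differ by their labels alone. On the right-hand side stands a single molecule, `C/[C:6](=[CH:1]\C)[B:7](Oc1ccco1)Oc1ccco1`. Two bonds are new there: C6-B7 forms and C1-H7 forms. One bond is gone: B7-H7 breaks, and H7 passes to C1. C6-C1, drawn triple on the left, is drawn double on the right. C6 now bears its methyl group, C1 and B7, while C1 bears its methyl group, C6 and the former H7. B7 has three neighbours on each side of the arrow: on the right they are C6 and the two oxygen atoms. The drawing also fixes the double bond: the two methyl groups stand cis to each other, and B7 and H7 stand cis as well.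

Each reaction energy is taken between the separate, relaxed molecules of the two sides; one set of geometries, optimised at B3LYP-D3(BJ)/def2-SVP, serves both levels; the energies are electronic, in the gas phase. This step's reaction energy reads -39.9 kcal/mol at M06-2X/def2-TZVP and -43.1 kcal/mol at ωB97M-V/def2-TZVP: a shift of -3.2 kcal/mol. Over 104 counted steps of this class, shifts run from -2.3 kcal/mol to -1.4 kcal/mol in eight cases of ten, with a median of -1.9 kcal/mol; this step, one of those counted, lies under that span. As to a further step of the class, the class's rule gives that step's reaction energy at ωB97M-V/def2-TZVP as the one at M06-2X/def2-TZVP less 1.9 kcal/mol, give or take 0.5 kcal/mol, that span's farthest reach from its median; the margin tells how well the one level can stand in for the other in this class, not how accurate either is. On this step: -39.9 kcal/mol less 1.9 kcal/mol gives -41.8 kcal/mol; the calculation at ωB97M-V/def2-TZVP has -43.1 kcal/mol; the two values lie 1.3 kcal/mol apart, outside the margin.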